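Which bonds must be made and broken, named by atom label, to turn the two molecules on the left of `C=CC[N+:4](=[CH2:3])[O-:1].C[C:8]#[CH:9]>>C=CC[N:4]1[CH2:3][C:8](C)=[CH:9][O:1]1` into the ring on its right? The step drawn here, read from left to right, is a 1,3-dipolar cycloaddition of a nitrone to an alkyne. C3-C8 and O1-C9 are the two new bonds, and no pair of atoms bonded on the left is parted on the right. C3-N4 drops to a single bond, and the triple bond C8-C9 becomes a double bond. The nitrone carries a positive formal charge on N4 and a negative one on O1; N4 also bears an allyl group, and C3 is a methylene end. The alkyne is propyne: C8 bears a methyl group and C9 a hydrogen. The product is an uncharged five-membered ring, with the allyl group on its nitrogen and the methyl group on its ring double bond. Electronic energies in the gas phase are used throughout; reaction energies are differences between the separate, relaxed molecules of the two sides; the geometries come from B3LYP-D3(BJ)/def2-SVP and stay the same at both levels. For this step the calculation gives a reaction energy of -42.7 kcal/mol at B3LYP/def2-SVP and of -49.0 kcal/mol at B3LYP-D3(BJ)/def2-SVP, a shift of -6.3 kcal/mol. Within the class, over 416 counted steps, the median shift is -6.9 kcal/mol, with eight of ten between -8.7 kcal/mol and -5.4 kcal/mol; this step, one of those counted, lies inside that span. For a further step of this class, the class's rule gives its reaction energy at B3LYP-D3(BJ)/def2-SVP as the one at B3LYP/def2-SVP less 6.9 kcal/mol, allowing 1.8 kcal/mol, that span's farthest reach from its median; what the margin covers is the shift's spread among the counted steps, not the error of either level. For this step the rule yields -42.7 kcal/mol less 6.9 kcal/mol, that is -49.6 kcal/mol; the value computed at B3LYP-D3(BJ)/def2-SVP is -49.0 kcal/mol; the difference, 0.6 kcal/mol, is inside the margin.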